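In `C[C:5]#[N+:7][N-:2]/[C:3](C)=[N:4]/c1ccc(C(F)(F)F)cc1>>C[c:5]1[n:7][n:2][c:3](C)[n:4]1-c1ccc(C(F)(F)F)cc1`, C5-N4 has to be made, but which bonds are broken, and what happens to C5-N7, N2-C3 and C3-N4?

The step drawn here, read from left to right, is a ring closure of an N-imidoyl nitrile imine to a 4H-1,2,4-triazole.

C5 and N7 are joined by a triple bond, N7 bears a formal plus charge, and N2 next to it bears a formal minus charge. N2 is bonded to C3 by a single bond, and C3 is joined to N4 by a double bond. All of these atoms belong to a single open-chain molecule on the left. The right side is also a single molecule, a five-membered ring of three nitrogen atoms and two carbon atoms, with no formal charges. C5-N4 is the new bond, and it closes that ring. No bond is broken outright: each pair of atoms joined on the left is still joined on the right. C5-N7 is triple on the left and double on the right. N2-C3 rises to a double bond. C3-N4 drops to a single bond. The formal charges on N7 and N2 are gone on the right. C5 carries a methyl group, and C3 carries another. N4 carries a phenyl ring with a trifluoromethyl group in the para position.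

A single level serves throughout, B3LYP-D3(BJ)/def2-SVP in the gas phase, for geometries and harmonic frequencies too; throughout this class one molecule becomes another; both reaction energies are differences between the reactant and the product, each at its lowest located minimum, product side less reactant side; free energies are for ideal gases at 298.15 K, each species at 1 atm. For this step the calculation gives a reaction energy of -49.0 kcal/mol in electronic energy and of -44.9 kcal/mol in free energy: its correction is +4.1 kcal/mol. Zero-point energy and thermal enthalpy give +1.2 kcal/mol of the correction, the entropy term +2.9 kcal/mol. Over all 14,077 computed steps in which one molecule becomes another, whatever their class, none larger than 26 non-hydrogen atoms, the correction has a median of 0.0 kcal/mol, and four in five lie between -1.7 kcal/mol and +2.8 kcal/mol; for any such step of a class not counted here the electronic reaction energy stands as the estimate; margin 2.8 kcal/mol. Counting this class alone, 33 steps give a median correction of +4.6 kcal/mol, four in five between +4.1 kcal/mol and +6.1 kcal/mol; the step told here stands at the lower end of that range. Knowing the class sharpens the estimate: add 4.6 kcal/mol to the electronic reaction energy of a further step to reach the one in free energy, margin 1.5 kcal/mol, as far as that range reaches from the median; the margins told here describe the correction's spread, not the reaction energy's accuracy. This step by the coarser rule: -49.0 kcal/mol unchanged, against -44.9 kcal/mol from the calculation, a gap of 4.1 kcal/mol, outside that rule's margin of 2.8 kcal/mol. Worked with the class's median, -49.0 kcal/mol plus 4.6 kcal/mol comes to -44.4 kcal/mol, 0.5 kcal/mol from the computed -44.9 kcal/mol, inside the class's margin of 1.5 kcal/mol; on this step the class's rule is the closer of the two. B3LYP-D3(BJ)/def2-SVP puts this step's electronic reaction energy too high: on the same geometries ωB97M-V/def2-TZVP gives -56.2 kcal/mol.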